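`CC[C:3](=O)[O:6]/[C:4](C)=[N:7]/C`

The bond to be made, N7-C3, and the bond to be broken, O6-C3, can both be read from `CC[C:3](=O)[O:6]/[C:4](C)=[N:7]/C>>CC[C:3](=O)[N:7](C)[C:4](C)=[O:6]`. The step drawn here, read from left to right, is a Mumm rearrangement. The left side is an open chain with no ring. C3 is the carbonyl carbon of a propanoyl group, bearing an ethyl group and a carbonyl oxygen, and its single bond to O6 links that group to C4. C4 carries a methyl group and is drawn with a double bond to N7. N7 carries a methyl group of its own and no hydrogen. The right side is an imide, in which N7 is bonded to three carbons: C3, C4 and its methyl carbon. O6 is now the carbonyl oxygen on C4: C4-O6 rises to a double bond, and C4-N7 drops to a single bond. C4 and its methyl group form an acetyl group on N7, beside the propanoyl group on the same nitrogen. By reaction energy is meant the difference between the reactant and the product, each at its lowest located minimum; one set of geometries, optimised at B3LYP-D3(BJ)/def2-SVP, serves both levels; the energies are electronic, in the gas phase. For this step the calculation gives a reaction energy of -19.2 kcal/mol at B3LYP-D3(BJ)/def2-SVP and of -16.1 kcal/mol at ωB97M-V/def2-TZVP; that is a shift of +3.1 kcal/mol. In this class, with 147 steps counted, shifts run from +1.5 kcal/mol to +3.1 kcal/mol in eight cases of ten, with a median of +2.3 kcal/mol; among those counted, this step lies at the upper end of that span. For a further step in this class, add 2.3 kcal/mol to its reaction energy at B3LYP-D3(BJ)/def2-SVP to estimate the one at ωB97M-V/def2-TZVP; 0.8 kcal/mol is the margin, as far as that span reaches from the median; that margin is on the change of level alone. Applied to this step, the rule turns -19.2 kcal/mol into -16.9 kcal/mol (plus 2.3 kcal/mol), against -16.1 kcal/mol at ωB97M-V/def2-TZVP; the difference, 0.8 kcal/mol, is inside the margin.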